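`O=[S:3]1(=O)[CH2:9][CH:5]=[C:2](c2ncco2)[C@@H:4]1c1ccccc1`

Look at one position in this ring, C2, and at the seven groups tried there: oxazol-2-yl, methoxycarbonyl, chloro, ethyl, methoxymethyl, cyclopropyl and fluoro. Everything else stays the same from member to member. Take the oxazol-2-yl member as your model: `O=[S:3]1(=O)[CH2:9][CH:5]=[C:2](c2ncco2)[C@@H:4]1c1ccccc1`. What do you see? Each reactant is drawn with a five-membered ring that holds one sulfur and four carbons. Walk round it: S3 carries its two oxygens, then comes the methylene C9, then C5, then C2, then C4, and C4 is bonded back to S3. C5 and C2 share the double bond of the ring. C4 bears a hydrogen and a phenyl ring.

What happens in the step? Written out with the reacting atoms labelled, the reaction of that member is `O=[S:3]1(=O)[CH2:9][CH:5]=[C:2](c2ncco2)[C@@H:4]1c1ccccc1>>O=[S:3]=O.c1ccc(/[CH:4]=[C:2](/c2ncco2)[CH:5]=[CH2:9])cc1`. Two bonds break, C9-S3 and C4-S3, and the sulfur leaves with its two oxygens as sulfur dioxide. The ring opens, and the four carbons C9, C5, C2 and C4 remain as one chain. C9-C5 rises to a double bond, C2-C4 rises to a double bond, and C5-C2 drops to a single bond. What you have then is a diene with the phenyl ring on C4. All seven members share this list of changes. No atom of the varied group leaves, and every bond on the list lies outside that group.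

Where does the group sit relative to all this? It hangs on C2, one of the two carbons of the double bond in the ring. C2 stands right next to C4, one of the two ring carbons bonded to S3. You reach C9, the other such carbon, from C2 by way of C5. In the diene the group is still on C2, an inner carbon of the chain, with C4 on one side and C5 on the other.

Now sort the groups by the atom that joins them to C2. In the chloro member, `O=S1(=O)CC=C(Cl)[C@H]1c1ccccc1`, and the fluoro member, `O=S1(=O)CC=C(F)[C@H]1c1ccccc1`, that atom is a halogen. In the other five it is a carbon, and those five split again. In the methoxycarbonyl member, `COC(=O)C1=CCS(=O)(=O)[C@H]1c1ccccc1`, the attached carbon is the carbonyl carbon of an ester group. In the oxazol-2-yl member it is the ring carbon between the oxygen and the nitrogen of the oxazole. Both of these attached carbons carry a double bond of their own, to oxygen in one case and to nitrogen in the other. In the ethyl member, `CCC1=CCS(=O)(=O)[C@@H]1c1ccccc1`, the methoxymethyl member, `COCC1=CCS(=O)(=O)[C@H]1c1ccccc1`, and the cyclopropyl member, `O=S1(=O)CC=C(C2CC2)[C@@H]1c1ccccc1`, the attached carbon has single bonds alone, and in the cyclopropyl member it belongs to a three-membered ring.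

That gives you three groups of members as drawn, and two open questions. How high is the barrier for each member? And which other quantity changes from member to member along with it?

Take the barriers now, and fix the convention: the level is ωB97M-V/def2-TZVP//B3LYP-D3(BJ)/def2-SVP in the gas phase and the energies are given in electronic energy, unless something else is named; a barrier is counted from the reactant at its lowest located minimum. In the calculation, the two groups whose attached carbon carries a double bond come up together: the barrier in electronic energy above the reactant at its lowest located minimum at ωB97M-V/def2-TZVP//B3LYP-D3(BJ)/def2-SVP in the gas phase for the oxazol-2-yl member, 34.0 kcal/mol, and that for the methoxycarbonyl member, 33.6 kcal/mol, are about the same. Now set a halogen beside a group with a saturated attached carbon: the barrier in electronic energy above the reactant at its lowest located minimum at ωB97M-V/def2-TZVP//B3LYP-D3(BJ)/def2-SVP in the gas phase for the chloro member, 34.7 kcal/mol, is lower than that for the ethyl member, 36.4 kcal/mol. The remaining two groups with a saturated attached carbon stand side by side as well: the barrier in electronic energy above the reactant at its lowest located minimum at ωB97M-V/def2-TZVP//B3LYP-D3(BJ)/def2-SVP in the gas phase for the methoxymethyl member, 34.9 kcal/mol, and that for the cyclopropyl member, 35.7 kcal/mol, are about the same. For the second halogen the calculation gives a 33.6 kcal/mol barrier in electronic energy above the reactant at its lowest located minimum at ωB97M-V/def2-TZVP//B3LYP-D3(BJ)/def2-SVP in the gas phase for the fluoro member. Across the seven members you have a range of 2.8 kcal/mol between the lowest and the highest value of the barrier in electronic energy above the reactant at its lowest located minimum at ωB97M-V/def2-TZVP//B3LYP-D3(BJ)/def2-SVP in the gas phase in the series.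

Now go to the transition state itself. How long is the breaking bond C4-S3 there? In rising order of the length of C4-S3 at the transition state: the cyclopropyl member, 2.23 Å; the oxazol-2-yl member, 2.29 Å; the chloro member, 2.41 Å, and the ethyl member, 2.43 Å, and the fluoro member, 2.43 Å, and the methoxycarbonyl member, 2.44 Å, about the same; the methoxymethyl member, 2.48 Å. Does that distance go along with the barrier? Among the seven members, in four of the seven pairs that differ in both, the lower barrier in electronic energy above the reactant at its lowest located minimum at ωB97M-V/def2-TZVP//B3LYP-D3(BJ)/def2-SVP in the gas phase goes with the longer C4-S3 distance at the transition state, in the other three with the shorter: the two do not go one way together; in five further pairs the barrier differs though that distance does not.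

Turn next to the bond orders. Bond orders are Wiberg bond orders in the IAO basis, at B3LYP-D3(BJ)/def2-SVP. The transition state is central in all seven members. How far has C9-S3 come at that point? In rising order of the share of its change in bond order that C9-S3 has made at the transition state: the fluoro member, 50%, and the methoxymethyl member, 50%, and the methoxycarbonyl member, 51%, and the ethyl member, 52%, and the chloro member, 53%, about the same; the oxazol-2-yl member, 59%, and the cyclopropyl member, 62%, about the same. And the other breaking bond? In rising order of the share of its change in bond order that C4-S3 has made at the transition state: the cyclopropyl member, 48%, and the oxazol-2-yl member, 53%, about the same; the chloro member, 62%, and the fluoro member, 63%, and the methoxycarbonyl member, 63%, and the methoxymethyl member, 63%, and the ethyl member, 64%, about the same.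

One quantity remains to ask about, and it belongs to the whole step, from the ring to the diene and sulfur dioxide. Now the reaction energies. In rising order of the reaction energy in electronic energy between the separate, relaxed molecules of the two sides at ωB97M-V/def2-TZVP//B3LYP-D3(BJ)/def2-SVP in the gas phase: the fluoro member, 13.2 kcal/mol; the chloro member, 15.2 kcal/mol; the methoxymethyl member, 18.3 kcal/mol, and the oxazol-2-yl member, 18.6 kcal/mol, and the methoxycarbonyl member, 18.8 kcal/mol, and the cyclopropyl member, 19.2 kcal/mol, and the ethyl member, 19.3 kcal/mol, about the same. Does the reaction energy go along with the barrier here? Among the seven members, in five of the six pairs that differ in both, the lower barrier in electronic energy above the reactant at its lowest located minimum at ωB97M-V/def2-TZVP//B3LYP-D3(BJ)/def2-SVP in the gas phase goes with the lower reaction energy between the separate, relaxed molecules of the two sides, in the other one with the higher; in six further pairs the barrier differs though the reaction energy does not.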